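I start with the drawing: `CCC(=O)[C:12]1=[CH:1][CH2:8][CH2:10][CH:7]=[C:9]1C.Cl[C:5]#[CH:4]>>CCC(=O)[c:12]1[cH:1][cH:8][cH:10][cH:7][c:9]1C.Cl[CH:5]=[CH2:4]`.

The ring of the first molecule has six atoms. C8 and C10 are neighbours in it, and each carries a named hydrogen. C1 stands next to C8, and C12 next to C1. C12 bears the propanoyl group. C7 stands next to C10, and C9 next to C7. C9 bears the methyl group. In the second molecule, chlorine sits on C5, and C4 carries one hydrogen. A triple bond joins C4 and C5.

I count the changes. Two bonds break: H8-C8 and C10-H10. Two bonds form: H8-C4 and H10-C5. H8 ends on C4. H10 ends on C5. C4-C5 drops to a double bond.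

As drawn, from left to right, this step is a transfer of two hydrogens from a cyclohexadiene to an alkyne, drawn as one step.

I fix the structures now. The saddle point and the minima on both sides were optimised at B3LYP-D3(BJ)/def2-SVP, in gas phase. Every other level is a single point on those geometries. How high is the barrier at that level? What do the other levels give on the same structures? How far does each stand from the starting level?

Unless something else is named, barriers are counted from the separated molecules and given in electronic energy, in the gas phase, at B3LYP-D3(BJ)/def2-SVP.

I begin with a barrier that comes to 23.3 kcal/mol in electronic energy above the separated molecules at B3LYP-D3(BJ)/def2-SVP in the gas phase. I keep the same basis set for the next entry, a barrier that comes to 29.3 kcal/mol in electronic energy above the separated molecules at B3LYP/def2-SVP//B3LYP-D3(BJ)/def2-SVP in the gas phase. Next I write down a barrier that comes to 26.4 kcal/mol in electronic energy above the separated molecules at B3LYP-D3(BJ)/def2-TZVP//B3LYP-D3(BJ)/def2-SVP in the gas phase. Then comes a barrier that comes to 32.4 kcal/mol in electronic energy above the separated molecules at M06-2X/6-31G(d)//B3LYP-D3(BJ)/def2-SVP in the gas phase. The same name with the other basis set brings a barrier that comes to 33.0 kcal/mol in electronic energy above the separated molecules at M06-2X/6-311+G(d,p)//B3LYP-D3(BJ)/def2-SVP in the gas phase. I close the list with a barrier that comes to 31.1 kcal/mol in electronic energy above the separated molecules at ωB97X-D/6-311+G(d,p)//B3LYP-D3(BJ)/def2-SVP in the gas phase.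

Now I turn to the two ends of the step. I take the levels in the same order. I start from a reaction energy that comes to -61.1 kcal/mol in electronic energy between the separate, relaxed molecules of the two sides at B3LYP-D3(BJ)/def2-SVP in the gas phase. Next stands a reaction energy that comes to -61.0 kcal/mol in electronic energy between the separate, relaxed molecules of the two sides at B3LYP/def2-SVP//B3LYP-D3(BJ)/def2-SVP in the gas phase. Then I have a reaction energy that comes to -60.0 kcal/mol in electronic energy between the separate, relaxed molecules of the two sides at B3LYP-D3(BJ)/def2-TZVP//B3LYP-D3(BJ)/def2-SVP in the gas phase. After that comes a reaction energy that comes to -58.7 kcal/mol in electronic energy between the separate, relaxed molecules of the two sides at M06-2X/6-31G(d)//B3LYP-D3(BJ)/def2-SVP in the gas phase. The next entry is a reaction energy that comes to -56.9 kcal/mol in electronic energy between the separate, relaxed molecules of the two sides at M06-2X/6-311+G(d,p)//B3LYP-D3(BJ)/def2-SVP in the gas phase. The list ends with a reaction energy that comes to -58.4 kcal/mol in electronic energy between the separate, relaxed molecules of the two sides at ωB97X-D/6-311+G(d,p)//B3LYP-D3(BJ)/def2-SVP in the gas phase.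

Back to the barrier. I set each level against the starting one, one at a time.

Going from B3LYP-D3(BJ)/def2-SVP to B3LYP/def2-SVP//B3LYP-D3(BJ)/def2-SVP, in electronic energy in the gas phase, raises the barrier, counted from the separated molecules, by 6.0 kcal/mol.

Going from B3LYP-D3(BJ)/def2-SVP to B3LYP-D3(BJ)/def2-TZVP//B3LYP-D3(BJ)/def2-SVP, in electronic energy in the gas phase, raises the barrier, counted from the separated molecules, by 3.1 kcal/mol.

Going from B3LYP-D3(BJ)/def2-SVP to M06-2X/6-31G(d)//B3LYP-D3(BJ)/def2-SVP, in electronic energy in the gas phase, raises the barrier, counted from the separated molecules, by 9.1 kcal/mol.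

Going from B3LYP-D3(BJ)/def2-SVP to M06-2X/6-311+G(d,p)//B3LYP-D3(BJ)/def2-SVP, in electronic energy in the gas phase, raises the barrier, counted from the separated molecules, by 9.7 kcal/mol.

Going from B3LYP-D3(BJ)/def2-SVP to ωB97X-D/6-311+G(d,p)//B3LYP-D3(BJ)/def2-SVP, in electronic energy in the gas phase, raises the barrier, counted from the separated molecules, by 7.8 kcal/mol.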